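In `C[C@@H:3]1[S:5][CH:1]=[C:4]1C1OCCO1>>C/[CH:3]=[C:4](\C1OCCO1)[CH:1]=[S:5]` a methyl group and one hydrogen sit on C3, a dioxolane ring is attached to C4 through the carbon between its two oxygens, and C1 carries one hydrogen. As drawn, from left to right, this step is a four-electron ring opening of a 2H-thiete. The reactant is a four-membered ring of one sulfur and three carbons. S5 links C3 and C1, C1 is double-bonded to C4, and C4 closes back onto C3, the stereocentre as drawn. S5-C3 breaks and the ring opens. S5-C1 rises to a double bond. C4-C3 rises to a double bond as well, and C1-C4 drops to a single bond. New in the open chain is a terminal thioaldehyde, with S5 bound to C1 alone. C3 is now an alkene carbon bearing the methyl group and its hydrogen, and the alkene is drawn with defined geometry. C4 bears the dioxolane ring and the thioaldehyde carbon. Counted from the reactant at its lowest located minimum: electronic energies, gas phase, geometries from B3LYP-D3(BJ)/def2-SVP throughout. 27.8 kcal/mol at M06-2X/def2-TZVP, 27.6 kcal/mol at ωB97M-V/def2-TZVP: this step's barrier moves by -0.2 kcal/mol between the two. The moves of 106 steps computed alike in its class have the median 0.0 kcal/mol; between -0.2 kcal/mol and +0.6 kcal/mol fall eight of ten moves: this step lies at the lower edge of that span. Little comes from the class's median move, 0.0 kcal/mol, so look to the allowance; the barrier at ωB97M-V/def2-TZVP of a next step computed alike is estimated by its barrier at M06-2X/def2-TZVP with the class's median added, give or take 0.6 kcal/mol: eight of ten or more of the steps counted came within the allowance. If nothing is added, this step's barrier at M06-2X/def2-TZVP is 0.2 kcal/mol off the one at ωB97M-V/def2-TZVP; the median puts the sum at 27.8 kcal/mol, a distance of 0.2 kcal/mol: within the allowance. This step is one of the 106 steps counted.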